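`COC(=O)[N-:9]/[N+:7](C)=[N:8]/C.O=[N+]([O-])[CH:4]=[CH2:1]`

Let's take this one slowly, and start with the drawing. The molecule on the left is a chain of three nitrogens. N9 at one end bears the ester group, a methoxycarbonyl, and carries the formal negative charge. N7 in the middle bears a methyl group and the formal positive charge. N8 at the other end bears a methyl group too, and a double bond joins it to N7. Now the partner: C4 bears the nitro group, and C1 beside it is a methylene end, joined to C4 by a double bond. Here is the whole change as drawn: `COC(=O)[N-:9]/[N+:7](C)=[N:8]/C.O=[N+]([O-])[CH:4]=[CH2:1]>>COC(=O)[N:9]1[N:7](C)[N:8](C)[C@@H:4]([N+](=O)[O-])[CH2:1]1`.

As drawn, from left to right, this step is a 1,3-dipolar cycloaddition of an azimine to an alkene.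

What must happen, you can read off the two sides. N8-C4 forms and N9-C1 forms, so the ends of the nitrogen chain each take up one alkene carbon. Count round the new ring: N9, N7, N8, C4, C1, five atoms. C4-C1 drops to a single bond, and N8-N7 drops to a single bond as well. N7 and N9 carry no formal charge in the product. The ester group stays on N9, the nitro group stays on C4, and each methyl group stays on its nitrogen. The transition state we follow is the exo one, with the nitro group as the reference.

Two conventions, and then we walk the path. For the energies, unless something else is named, an energy here is an electronic energy at B3LYP-D3(BJ)/def2-SVP in the gas phase and a barrier is counted from the complex of the two partners. For the bonds, the bond orders are of Wiberg's kind, in the IAO basis and the charges are IAO charges.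

Look at the pairs N8 with C4 and N9 with C1: at 1% of the stretch of the path in which the bonds change, the electronic energy at B3LYP-D3(BJ)/def2-SVP in the gas phase is 1.8 kcal/mol above the complex of the two partners, with N8-C4 at 2.61 Å (bond order 0.06), N9-C1 at 2.57 Å (0.10).

Where does the transition state lie? 43% of the stretch of the path in which the bonds change lies before the transition state.

How high is that saddle point? The calculation finds a barrier that comes to 7.6 kcal/mol above the complex of the two partners, in electronic energy at B3LYP-D3(BJ)/def2-SVP in the gas phase. Beside it stands a barrier that comes to 10.6 kcal/mol above the complex of the two partners, in electronic energy at ωB97M-V/def2-TZVP//B3LYP-D3(BJ)/def2-SVP in the gas phase.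

The path has a single stage.

What share of their change have the two forming bonds made at the saddle point? At the transition state the two forming bonds stand, on average, at 36% of their change in bond order; under 40% counts as early and over 60% as late, so it is early; the per cent of the stretch measures something else, the place on the way.

Take N8-C4 and N9-C1 once again: at 49% of the stretch of the path in which the bonds change, the electronic energy at B3LYP-D3(BJ)/def2-SVP in the gas phase is 7.2 kcal/mol above the complex of the two partners, with N8-C4 at 2.17 Å (bond order 0.37), N9-C1 at 1.93 Å (0.53).

The point at 49% of that stretch is not the path's end: its energy stands 37.9 kcal/mol above the minimum at the product end of the path. The calculation gives a -30.7 kcal/mol reaction energy between the minima at the two ends of the path, in electronic energy at B3LYP-D3(BJ)/def2-SVP in the gas phase.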